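`CC(C)[N+:6]([BH-:4](C)C)=[CH2:2]>>CC(C)[N:6]([B:4](C)C)[CH3:2]`

`C[BH-:4](C)[N+:6](c1cccc(Cl)c1)=[CH2:2]>>C[B:4](C)[N:6](c1cccc(Cl)c1)[CH3:2]`

The two reactions drawn here belong to one class: read from left to right, each is a hydride shift from boron to carbon in the Lewis adduct of a borane and an imine.

One group differs between the two structures: the substituent on N6, isopropyl in the isopropyl member and 3-chlorophenyl in the 3-chlorophenyl member. Everything else is drawn the same. Each reactant is dimethylborane bound through B4 to the nitrogen N6 of an imine whose other end is the methylene carbon C2. B4 carries two methyl groups and H4, with a formal negative charge; N6 carries a formal positive charge. In the isopropyl member, N6 is attached to the carbon that bears the two methyl groups of the isopropyl group. In the 3-chlorophenyl member, N6 is attached to a benzene ring, with the chlorine meta to N6. Both reactions make the same change: H4-C2 forms, B4-H4 breaks, and C2-N6 drops to a single bond. The varied group therefore sits directly on N6, and N6 is next to both C2 and B4, the two atoms between which H4 passes. N6 keeps its three neighbours. Each product is neutral: N6 bears the dimethylboryl group, a new methyl group built from C2 and the former H4, and the varied group, unchanged.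

At 1.0 kcal/mol or less a gap counts as too close to call; one set of geometries, from B3LYP-D3(BJ)/def2-SVP, serves both levels; the two barriers have the same kind of zero: the reactant at its lowest located minimum; the barriers are given in electronic energy, in the gas phase.

The isopropyl member's barrier stands at 29.2 kcal/mol and the 3-chlorophenyl member's at 24.6 kcal/mol at B3LYP-D3(BJ)/def2-SVP: the 3-chlorophenyl member has the lower barrier, by 4.6 kcal/mol.

At B3LYP-D3(BJ)/def2-TZVP the calculation gives 29.6 kcal/mol for the isopropyl member and 24.9 kcal/mol for the 3-chlorophenyl member; the 3-chlorophenyl member's is the lower by 4.7 kcal/mol.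

Set against B3LYP-D3(BJ)/def2-SVP, B3LYP-D3(BJ)/def2-TZVP moves the isopropyl member's barrier by +0.4 kcal/mol and the 3-chlorophenyl member's by +0.3 kcal/mol: the gap (the 3-chlorophenyl member's barrier less the isopropyl member's) goes from -4.6 kcal/mol to -4.7 kcal/mol and so moves by 0.1 kcal/mol.

Over 115 counted pairs, made of 80 reactions of this class, the median size of a barrier's move is 0.3 kcal/mol, that of a gap's move 0.3 kcal/mol; 0.6 kcal/mol or less is the move of eight gaps in ten; 75 of the pairs have a gap that is called at B3LYP-D3(BJ)/def2-SVP: at B3LYP-D3(BJ)/def2-TZVP the order is kept in 72 of these, turned round in none and too close to call in 3; the count takes in this pair too.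

Where a further pair of the class comes in, the estimate of the gap at B3LYP-D3(BJ)/def2-TZVP is the gap at B3LYP-D3(BJ)/def2-SVP, to within 0.6 kcal/mol in eight cases of ten; a barrier's own median move, 0.3 kcal/mol, does not exceed a gap's 0.3 kcal/mol; these numbers are on the change of level alone, not on how true either level is.

For this pair the gap's move is 0.1 kcal/mol: within the 0.6 kcal/mol that covers eight cases of ten; the 3-chlorophenyl member has the lower barrier at B3LYP-D3(BJ)/def2-SVP and at B3LYP-D3(BJ)/def2-TZVP alike: the order holds.

How often such an estimate holds was counted on some computed cases of the class; for further cases it may hold less often.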